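`CC/[CH:9]=[CH:2]\[O:8][CH2:3][CH:5]=[CH2:6]`

Both reactions start from a shared skeleton: O8 carries an allyl chain, C3, C5 and C6, on one side and a two-carbon vinyl unit, C2 and C9, on the other. In both, C9-C6 forms, O8-C3 breaks, C2-O8 rises to a double bond, C3-C5 rises to a double bond, and C9-C2 and C5-C6 each drop to a single bond. At the transition state the reacting atoms form a ring of six atoms, a boat, in each reaction.

One thing differs: the group on C9. The ethyl member runs `CC/[CH:9]=[CH:2]\[O:8][CH2:3][CH:5]=[CH2:6]>>CC[C@@H:9]([CH2:6][CH:5]=[CH2:3])[CH:2]=[O:8]`, and the trimethylsilyl member runs `C[Si](C)(C)/[CH:9]=[CH:2]\[O:8][CH2:3][CH:5]=[CH2:6]>>C[Si](C)(C)[C@@H:9]([CH2:6][CH:5]=[CH2:3])[CH:2]=[O:8]`. An ethyl group puts carbon on C9, and the trimethylsilyl group puts silicon there. The swap sits directly on an atom that gains a bond. C9 is one end of the new C9-C6 link.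

What does this swap do to the barrier? Does it touch the bond forming at C9, the bond breaking at O8, or both? The level is ωB97M-V/def2-TZVP//B3LYP-D3(BJ)/def2-SVP in the gas phase and the energies are given in electronic energy, unless something else is named; a barrier is counted from the reactant at its lowest located minimum. In the calculation, from the ethyl member to the trimethylsilyl member the barrier in electronic energy above the reactant at its lowest located minimum at ωB97M-V/def2-TZVP//B3LYP-D3(BJ)/def2-SVP in the gas phase goes up by 1.8 kcal/mol, from 36.3 kcal/mol to 38.1 kcal/mol.

Now to the top of each path. The bond orders are of Wiberg's kind, in the IAO basis and the charges are IAO charges, at B3LYP-D3(BJ)/def2-SVP. Placed along the path, the transition state is central in both members. The group sits on C9, and the bonds to look at next are C9-C6, then O8-C3. Which of the two has come further? At the transition state of the ethyl member, C9-C6 is less advanced than O8-C3. And with silicon on C9, O8-C3 is further along than C9-C6 at the transition state of the trimethylsilyl member. Side by side, the two members are about the same in the share of its change in bond order that C9-C6 has made, the share of its change in bond order that O8-C3 has made, the charge on O8, the charge on C3 and the charge on C6, all at the transition state.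

That leaves the atom carrying the group. On C9 itself, the charge on C9 at the transition state of the ethyl member, -0.16 e, is more positive than that at the transition state of the trimethylsilyl member, -0.47 e.

Where does each reaction end? The products are `[CH2:3]=[CH:5][CH2:6][C@@H:9]([CH:2]=[O:8])CC` and `[CH2:3]=[CH:5][CH2:6][C@@H:9]([CH:2]=[O:8])[Si](C)(C)C`: each has an aldehyde at C2, and C9 holds its group, the aldehyde carbon and the new chain through C6. As computed, the reaction energy in electronic energy between the separate, relaxed molecules of the two sides at ωB97M-V/def2-TZVP//B3LYP-D3(BJ)/def2-SVP in the gas phase for the ethyl member, -19.0 kcal/mol, is lower than that for the trimethylsilyl member, -17.7 kcal/mol.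

And how do the two barriers look with the method that produced the geometries? The barrier in electronic energy above the reactant at its lowest located minimum at B3LYP-D3(BJ)/def2-SVP in the gas phase for the ethyl member, 30.1 kcal/mol, is lower than that for the trimethylsilyl member, 31.6 kcal/mol.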